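Which groups sit on the reacting atoms of this step? It is drawn as `C[Si](C)(C)C/[CH:6]=[CH:4]\[CH2:3][O:5][CH:2]=[CH2:9]>>C[Si](C)(C)C[C@@H:6]([CH2:9][CH:2]=[O:5])[CH:4]=[CH2:3]`.

As drawn, from left to right, this step is a Claisen-type [3,3]-sigmatropic rearrangement of an allyl vinyl or allyl aryl ether, sulfide or amine.

What does the reactant carry at those atoms? C6 bears a trimethylsilylmethyl group and one hydrogen, and C4 bears one hydrogen. The double bond C4-C6 is drawn cis, with the trimethylsilylmethyl group and C3 on the same side. C3 is a methylene carbon bound to C4 and to the ether oxygen O5. On the other side of O5 stands a vinyl group, C2 bound to the oxygen and C9 as its methylene end.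

Which bonds change? C9-C6 forms and O5-C3 breaks. C2-O5 rises to a double bond, as does C3-C4, while C9-C2 and C4-C6 each drop to a single bond. At the saddle point the reacting atoms form a ring of six atoms, a chair.

What is the product? It is an aldehyde with C2 as the carbonyl carbon and O5 as its oxygen. C6 is now a stereocentre, bearing one hydrogen, the trimethylsilylmethyl group, the C9 methylene bound to C2, and a vinyl group made of C4 and C3.

Every barrier here is an electronic energy at B3LYP-D3(BJ)/def2-SVP; the geometries are those optimised in the gas phase, and a solvent model enters by single-point energies on them; a barrier is counted from the reactant at its lowest located minimum.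

From the gas phase to a conductor-like polarizable continuum model of toluene this step's barrier goes from 29.4 kcal/mol to 28.5 kcal/mol, a shift of -0.9 kcal/mol with the change of medium.

Looking at all 2,229 counted steps of this class, the shifts centre on a median of -0.6 kcal/mol, with eight of ten inside -1.1 kcal/mol to -0.1 kcal/mol; this step is one of the counted; it lies within that span.

If a further step of this class is in question, take 0.6 kcal/mol off the value in the gas phase, and the result estimates that step's barrier in the conductor-like model of toluene; the margin on that is 0.5 kcal/mol (so far does the span reach from its median); the margin is on the shift alone, not on how true the continuum model is; more than half of the median shift is margin here (0.5 kcal/mol of 0.6 kcal/mol): the direction carries to a further step, the size much less so.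

Carried out on this step, the rule gives 29.4 kcal/mol less 0.6 kcal/mol, that is 28.8 kcal/mol; computed in the conductor-like model of toluene, the barrier is 28.5 kcal/mol, a distance of 0.3 kcal/mol, inside the margin; without the 0.6 kcal/mol of the rule the gap is 0.9 kcal/mol.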